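In which ways can `C=CC(=C)C` and `C/N=C/C1OCCO1` join into a ring, and what barrier does each way have?

Begin with the ring of six atoms in which the bonds change. Here are the two molecules again, now with their reacting atoms labelled: `C[C:3]([CH:6]=[CH2:2])=[CH2:5]` and `C/[N:4]=[CH:7]/C1OCCO1`. The diene brings its four carbons C2, C6, C3 and C5. The methyl group stands on C3, and C2 and C5 are the two methylene ends. The imine brings C7 and N4, and C7 carries the dioxolane ring, while N4 carries a methyl group.

Each methylene end of the diene has to bond to one end of the imine, and there are two ways to pair them. In the meta pairing, C5-C7 and C2-N4 form: `C[C:3]([CH:6]=[CH2:2])=[CH2:5].C/[N:4]=[CH:7]/C1OCCO1>>C[C:3]1=[CH:6][CH2:2][N:4](C)[C@H:7](C2OCCO2)[CH2:5]1`. In the para pairing, C2-C7 and C5-N4 form: `C[C:3]([CH:6]=[CH2:2])=[CH2:5].C/[N:4]=[CH:7]/C1OCCO1>>C[C:3]1=[CH:6][CH2:2][C@H:7](C2OCCO2)[N:4](C)[CH2:5]1`. The meta pairing leads to `C[C:3]1=[CH:6][CH2:2][N:4](C)[C@H:7](C2OCCO2)[CH2:5]1`, and the para pairing leads to `C[C:3]1=[CH:6][CH2:2][C@H:7](C2OCCO2)[N:4](C)[CH2:5]1`. Each product ring holds six atoms, and the methyl group on C3 stays on it. In both pairings C7-N4 drops to a single bond, C5-C3 drops to a single bond, C6-C2 drops to a single bond, and C3-C6 rises to a double bond.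

Each pairing can also pass through two shapes of transition state, endo and exo, with the bonds unchanged from the pairing's own list. The fork therefore has four paths: endo meta, exo meta, endo para and exo para. How long are the new bonds at each transition state, and how far have they come? What barrier goes with each path? Do the two shapes differ in barrier, and do the two pairings?

To say how far a bond has come we need a measure: bond orders are Wiberg bond orders in the IAO basis, at B3LYP-D3(BJ)/def2-SVP.

Take the endo meta path. The optimised structure has lengths of 2.12 Å for C5-C7 and 2.15 Å for C2-N4 at the transition state of the endo meta path. C5-C7 has made 42% of its change in bond order, and C2-N4 has made 37% of its change in bond order.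

Now turn to the exo meta path, where the saddle point shows lengths of 2.26 Å for C5-C7 and 2.07 Å for C2-N4 at the transition state of the exo meta path. C5-C7 has made 35% of its change in bond order, and C2-N4 has made 40% of its change in bond order. Which of these two bonds has come further? C2-N4 and C5-C7 are about equally far along at the transition state of the exo meta path.

The endo para path comes next, with lengths of 2.11 Å for C2-C7 and 2.16 Å for C5-N4 at the transition state of the endo para path. C2-C7 has made 43% of its change in bond order, and C5-N4 has made 37% of its change in bond order.

The exo para path remains, and its saddle point shows lengths of 2.24 Å for C2-C7 and 2.06 Å for C5-N4 at the transition state of the exo para path. C2-C7 has made 36% of its change in bond order, and C5-N4 has made 41% of its change in bond order.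

Where on the way from the molecules to the ring do these four structures stand? The transition state is early in all four paths.

Now the heights. Unless something else is named, an energy here is an electronic energy at ωB97M-V/def2-TZVP on geometries from B3LYP-D3(BJ)/def2-SVP in the gas phase and a barrier is counted from the separated molecules. For the four paths, in rising order of the barrier in electronic energy above the separated molecules at ωB97M-V/def2-TZVP//B3LYP-D3(BJ)/def2-SVP in the gas phase: the exo meta path, 22.1 kcal/mol, and the exo para path, 22.8 kcal/mol, about the same; the endo meta path, 25.2 kcal/mol, and the endo para path, 26.1 kcal/mol, about the same.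

Look at the two exo paths side by side: the barrier in electronic energy above the separated molecules at ωB97M-V/def2-TZVP//B3LYP-D3(BJ)/def2-SVP in the gas phase of the exo para path and that of the exo meta path lie 0.7 kcal/mol apart, which counts as about the same. The exo meta path and the exo para path lie too close to name a winner.

Then bring in the endo paths. For the meta pairing, the barrier in electronic energy above the separated molecules at ωB97M-V/def2-TZVP//B3LYP-D3(BJ)/def2-SVP in the gas phase of the endo meta path lies 3.1 kcal/mol above that of the exo meta path. Across the two pairings, the barrier in electronic energy above the separated molecules at ωB97M-V/def2-TZVP//B3LYP-D3(BJ)/def2-SVP in the gas phase of the endo para path lies 4.0 kcal/mol above that of the exo meta path.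

What of the two ends of the reaction, the rings themselves? In rising order of the reaction energy in electronic energy between the separate, relaxed molecules of the two sides at ωB97M-V/def2-TZVP//B3LYP-D3(BJ)/def2-SVP in the gas phase: the endo meta path, -35.6 kcal/mol, and the exo meta path, -35.6 kcal/mol, and the endo para path, -35.1 kcal/mol, and the exo para path, -35.1 kcal/mol, about the same.

One more view of the exo pair comes from the level of the geometries, where the calculation shows a barrier on the exo meta path of 14.0 kcal/mol in electronic energy above the separated molecules at B3LYP-D3(BJ)/def2-SVP in the gas phase, and next to it a barrier on the exo para path of 14.5 kcal/mol in electronic energy above the separated molecules at B3LYP-D3(BJ)/def2-SVP in the gas phase.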